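In `CC/[CH:8]=[CH:4]/[CH:9]=[CH2:7].CC(=O)OC[CH:1]=[O:3]>>CC[C@H:8]1[CH:4]=[CH:9][CH2:7][O:3][C@@H:1]1COC(C)=O`, two new bonds have to be made, C8-C1 and C7-O3. What happens to the bonds already there? C8-C4 drops to a single bond, C9-C7 drops to a single bond and C1-O3 drops to a single bond, while C4-C9 rises to a double bond. Now walk round the ring of the product: C8, C4, C9, C7, O3 and C1, six atoms, with the ethyl group on C8 and the acetoxymethyl group on C1. The step drawn here, read from left to right, is a hetero-Diels-Alder reaction of a diene with a heterodienophile.

Where do the structures of the calculation come from? The saddle point and the minima on both sides were optimised at B3LYP-D3(BJ)/def2-SVP. At that saddle point the reacting atoms form a ring of six atoms, and the transition state is exo, with the acetoxymethyl group as the reference group. Every other level you meet here is a single point on those same structures. So two questions are open for you. How high is the barrier at each level, and what is the reaction energy? And how far does each barrier lie from the one at the level of the optimisation?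

What follows is electronic energy at B3LYP-D3(BJ)/def2-SVP in the gas phase, with each barrier counted from the separated molecules, wherever nothing else is named. Begin at the level that produced the structures: the step faces a barrier of 19.8 kcal/mol in electronic energy above the separated molecules at B3LYP-D3(BJ)/def2-SVP in the gas phase. Across the whole step the calculation has a reaction energy of -27.5 kcal/mol in electronic energy between the separate, relaxed molecules of the two sides at B3LYP-D3(BJ)/def2-SVP in the gas phase.

What comes next? Keep the basis set and take B3LYP/def2-SVP. That single point gives a barrier of 30.6 kcal/mol in electronic energy above the separated molecules at B3LYP/def2-SVP//B3LYP-D3(BJ)/def2-SVP in the gas phase. For the whole step you now have a reaction energy of -18.4 kcal/mol in electronic energy between the separate, relaxed molecules of the two sides at B3LYP/def2-SVP//B3LYP-D3(BJ)/def2-SVP in the gas phase. Set it beside your starting point: with B3LYP-D3(BJ)/def2-SVP as the reference, B3LYP/def2-SVP//B3LYP-D3(BJ)/def2-SVP gives a barrier, counted from the separated molecules, that is 10.8 kcal/mol higher, in electronic energy in the gas phase.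

And a change of basis set alone? Here the step faces a barrier of 18.5 kcal/mol in electronic energy above the separated molecules at B3LYP-D3(BJ)/6-31G(d)//B3LYP-D3(BJ)/def2-SVP in the gas phase. The two sides of the reaction stand at a reaction energy of -27.3 kcal/mol in electronic energy between the separate, relaxed molecules of the two sides at B3LYP-D3(BJ)/6-31G(d)//B3LYP-D3(BJ)/def2-SVP in the gas phase. Against your starting point, with B3LYP-D3(BJ)/def2-SVP as the reference, B3LYP-D3(BJ)/6-31G(d)//B3LYP-D3(BJ)/def2-SVP gives a barrier, counted from the separated molecules, that is 1.3 kcal/mol lower, in electronic energy in the gas phase.

Now take a second functional, on the basis set you began with: ωB97X-D/def2-SVP. The calculation arrives at a barrier of 23.6 kcal/mol in electronic energy above the separated molecules at ωB97X-D/def2-SVP//B3LYP-D3(BJ)/def2-SVP in the gas phase. The whole step comes to a reaction energy of -33.1 kcal/mol in electronic energy between the separate, relaxed molecules of the two sides at ωB97X-D/def2-SVP//B3LYP-D3(BJ)/def2-SVP in the gas phase. Once again, with B3LYP-D3(BJ)/def2-SVP as the reference, ωB97X-D/def2-SVP//B3LYP-D3(BJ)/def2-SVP gives a barrier, counted from the separated molecules, that is 3.8 kcal/mol higher, in electronic energy in the gas phase.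

One level remains, with that same functional and another basis set: ωB97X-D/6-311+G(d,p). On the same structures you find a barrier of 25.8 kcal/mol in electronic energy above the separated molecules at ωB97X-D/6-311+G(d,p)//B3LYP-D3(BJ)/def2-SVP in the gas phase. For the step as a whole it has a reaction energy of -26.6 kcal/mol in electronic energy between the separate, relaxed molecules of the two sides at ωB97X-D/6-311+G(d,p)//B3LYP-D3(BJ)/def2-SVP in the gas phase. To close the comparison, with B3LYP-D3(BJ)/def2-SVP as the reference, ωB97X-D/6-311+G(d,p)//B3LYP-D3(BJ)/def2-SVP gives a barrier, counted from the separated molecules, that is 6.0 kcal/mol higher, in electronic energy in the gas phase.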